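`C[C:2](=[O:6])/[CH:7]=[C:8](/C=O)[CH3:3]`

One bond has to form and one has to break in this step, H3-O6 and H3-C3, and you can find both in the drawing: `C[C:2](=[O:6])/[CH:7]=[C:8](/C=O)[CH3:3]>>C/[C:2]([OH:6])=[CH:7]/[C:8](C=O)=[CH2:3]`. H3-O6 forms and H3-C3 breaks. Where does the hydrogen start? It sits on the methyl carbon C3, which hangs on C8, and C8 also carries the formyl group. Follow the chain from there: C8 is joined to C7, C7 to the carbonyl carbon C2, and C2 to O6. Now look at the right-hand side. C3-C8 rises to a double bond, and so does C7-C2, while C8-C7 drops to a single bond and so does C2-O6. The carbonyl oxygen O6 has become a hydroxyl oxygen, and C3 has become a methylene end.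

As drawn, from left to right, this step is a [1,5] sigmatropic shift of hydrogen from a methyl group, cis to the carbonyl group, to the oxygen of an enone or enal, giving a dienol.

The saddle point and the minima on both sides were optimised at B3LYP-D3(BJ)/def2-SVP in gas phase, and every other level you will meet today is a single point on those structures. So here are your questions. How high is the barrier at each level? And how far does each single point lie from the geometry's own level?

You need one convention before any number: unless something else is named, an energy here is an electronic energy at B3LYP-D3(BJ)/def2-SVP in the gas phase and a barrier is counted from the reactant at its lowest located minimum. Getting H3 across from C3 to O6 takes a barrier of 29.7 kcal/mol above the reactant at its lowest located minimum, in electronic energy at B3LYP-D3(BJ)/def2-SVP in the gas phase. Our first single point brings a barrier of 35.0 kcal/mol above the reactant at its lowest located minimum, in electronic energy at M06-2X/6-31G(d)//B3LYP-D3(BJ)/def2-SVP in the gas phase. Change the basis set and you meet a barrier of 32.6 kcal/mol above the reactant at its lowest located minimum, in electronic energy at M06-2X/def2-TZVP//B3LYP-D3(BJ)/def2-SVP in the gas phase. Another functional on that basis set yields a barrier of 33.1 kcal/mol above the reactant at its lowest located minimum, in electronic energy at ωB97X-D/def2-TZVP//B3LYP-D3(BJ)/def2-SVP in the gas phase. The remaining single point uses the basis set of the geometry and comes to a barrier of 28.1 kcal/mol above the reactant at its lowest located minimum, in electronic energy at PBE0-D3(BJ)/def2-SVP//B3LYP-D3(BJ)/def2-SVP in the gas phase.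

What about the other end of the step, the dienol? Take the levels in the same order. You start with a reaction energy that comes to 2.8 kcal/mol between the reactant and the product, each at its lowest located minimum, in electronic energy at B3LYP-D3(BJ)/def2-SVP in the gas phase. Next stands a reaction energy that comes to 7.9 kcal/mol between the reactant and the product, each at its lowest located minimum, in electronic energy at M06-2X/6-31G(d)//B3LYP-D3(BJ)/def2-SVP in the gas phase. Then you have a reaction energy that comes to 3.3 kcal/mol between the reactant and the product, each at its lowest located minimum, in electronic energy at M06-2X/def2-TZVP//B3LYP-D3(BJ)/def2-SVP in the gas phase. The fourth entry is a reaction energy that comes to 5.2 kcal/mol between the reactant and the product, each at its lowest located minimum, in electronic energy at ωB97X-D/def2-TZVP//B3LYP-D3(BJ)/def2-SVP in the gas phase. The series closes with a reaction energy that comes to 2.3 kcal/mol between the reactant and the product, each at its lowest located minimum, in electronic energy at PBE0-D3(BJ)/def2-SVP//B3LYP-D3(BJ)/def2-SVP in the gas phase.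

Now back to the barrier, and to your second question: what separates each single point from the geometry's own level? For the first single point, in electronic energy in the gas phase, the change from B3LYP-D3(BJ)/def2-SVP to M06-2X/6-31G(d)//B3LYP-D3(BJ)/def2-SVP raises the barrier, counted from the reactant at its lowest located minimum, by 5.3 kcal/mol. For the second, in electronic energy in the gas phase, the change from B3LYP-D3(BJ)/def2-SVP to M06-2X/def2-TZVP//B3LYP-D3(BJ)/def2-SVP raises the barrier, counted from the reactant at its lowest located minimum, by 2.9 kcal/mol. For the third, in electronic energy in the gas phase, the change from B3LYP-D3(BJ)/def2-SVP to ωB97X-D/def2-TZVP//B3LYP-D3(BJ)/def2-SVP raises the barrier, counted from the reactant at its lowest located minimum, by 3.4 kcal/mol. And for the fourth, in electronic energy in the gas phase, the change from B3LYP-D3(BJ)/def2-SVP to PBE0-D3(BJ)/def2-SVP//B3LYP-D3(BJ)/def2-SVP lowers the barrier, counted from the reactant at its lowest located minimum, by 1.6 kcal/mol.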